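How high is the barrier for opening this sulfur ring, when each calculation seems to quote a different number?

Let us begin with the drawing: `CC(C)(C)[C:3]1=[CH:1][CH:6]=[CH:2][CH2:8][S:5]1>>CC(C)(C)[C:3](/[CH:1]=[CH:6]\[CH:2]=[CH2:8])=[S:5]`. On the left, C3 carries the tert-butyl group and is bonded to S5. The other neighbour of S5 is C8, a methylene carbon, and the ring has six atoms. As drawn, from left to right, this step is a six-electron ring opening of a 2H-thiopyran, in which the bond from sulfur to the saturated ring carbon breaks, to an open-chain thiocarbonyl compound with a cis middle double bond. S5-C8 breaks. Reading the two sides, S5-C3, C8-C2 and C6-C1 each rise to a double bond, while C1-C3 and C2-C6 each drop to a single bond.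

What might that trade cost? The forecaster reasoned that a carbon-sulfur sigma bond was worth more than the pi part of a thiocarbonyl. It expected the open form to lie above the ring. It thought that conjugation along the open chain would pay back part of that cost. The tert-butyl group should also sit more comfortably on the open chain than next to sulfur in the ring. The barrier was expected to exceed the reaction energy because the saddle point would have to stretch the carbon-sulfur bond while the pi system had only partly reorganised. The soft, long carbon-sulfur bond should ease the opening compared with an all-carbon ring. The tert-butyl group should help slightly by destabilising the ring.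

Before any number, let us fix the terms: the level is ωB97M-V/def2-TZVP//B3LYP-D3(BJ)/def2-SVP in the gas phase, the energies are given in electronic energy and a barrier is counted from the reactant at its lowest located minimum, unless something else is named. Opening the ring costs a 35.6 kcal/mol barrier at ωB97M-V/def2-TZVP//B3LYP-D3(BJ)/def2-SVP in the gas phase, in electronic energy, above the reactant at its lowest located minimum. As to this climb, the blind forecast of 28.0 kcal/mol for the barrier in electronic energy above the reactant at its lowest located minimum at ωB97M-V/def2-TZVP//B3LYP-D3(BJ)/def2-SVP in the gas phase proved 7.6 kcal/mol too low.

Now to the other numbers you have seen. One set of structures, the saddle point and the minima on both sides as optimised at B3LYP-D3(BJ)/def2-SVP, gives a barrier in electronic energy above the reactant at its lowest located minimum in the gas phase of 27.7 kcal/mol at B3LYP-D3(BJ)/def2-SVP, 28.3 kcal/mol at B3LYP-D3(BJ)/def2-TZVP, 32.2 kcal/mol at PBE0-D3(BJ)/def2-SVP and 35.6 kcal/mol at ωB97M-V/def2-TZVP. Keeping the functional of the geometries, from B3LYP-D3(BJ)/def2-SVP to B3LYP-D3(BJ)/def2-TZVP//B3LYP-D3(BJ)/def2-SVP the barrier, counted from the reactant at its lowest located minimum, moves by 0.6 kcal/mol: the two values count as about the same; both barriers are in electronic energy in the gas phase. Changing the functional on the same basis set, from B3LYP-D3(BJ)/def2-SVP to PBE0-D3(BJ)/def2-SVP//B3LYP-D3(BJ)/def2-SVP the barrier, counted from the reactant at its lowest located minimum, rises by 4.5 kcal/mol; both barriers are in electronic energy in the gas phase.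

Last comes the place where the step leads. The path ends at a 27.0 kcal/mol reaction energy at ωB97M-V/def2-TZVP//B3LYP-D3(BJ)/def2-SVP in the gas phase, in electronic energy, between the minima at the two ends of the path. The geometry's own level gives a 21.7 kcal/mol reaction energy at B3LYP-D3(BJ)/def2-SVP in the gas phase, in electronic energy, between the minima at the two ends of the path. The calculation adds a 21.6 kcal/mol reaction energy at ωB97M-V/def2-TZVP//B3LYP-D3(BJ)/def2-SVP in the gas phase, in electronic energy, between the reactant and the product, each at its lowest located minimum. The blind forecast of 10.0 kcal/mol for the reaction energy in electronic energy between the reactant and the product, each at its lowest located minimum at ωB97M-V/def2-TZVP//B3LYP-D3(BJ)/def2-SVP in the gas phase proved 11.6 kcal/mol too low.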